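`O=[C:9]1[C@H:2]2[CH:11]=[CH:3][C@@H:1]([O:7]1)[CH:4]=[CH:6]2>>O=[C:9]=[O:7].[cH:2]1[cH:11][cH:3][cH:1][cH:4][cH:6]1`

`O=[C:9]1[C@@H:2]2[CH:11]=[CH:3][C@H:1]([O:7]1)[CH:4]=[C:6]2c1ncco1>>O=[C:9]=[O:7].c1coc(-[c:6]2[cH:2][cH:11][cH:3][cH:1][cH:4]2)n1`

The pair shown is made of two reactions of a single class: from left to right as drawn, a retro-Diels-Alder loss of carbon dioxide from the bicyclic adduct of a 2-pyrone and an alkyne each time.

Both left-hand sides carry the same skeleton: a six-membered carbon ring of C2, C11, C3, C1, C4 and C6, with double bonds at C11-C3 and C6-C4, spanned between C2 and C1 by a bridge of C9 and O7. C9 also holds a carbonyl oxygen, which makes each starting material a bridged lactone. On the right of each arrow stand two molecules: carbon dioxide, built from C9, O7 and the carbonyl oxygen, and a benzene ring built from the six ring carbons. Two bonds break in both reactions, C2-C9 and C1-O7. O7-C9 rises to a double bond. The ring bonds, drawn as two double and four single on the left, are all benzene ring bonds on the right.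

The one change is the group on C6. In the hydrogen member C6 carries a hydrogen atom. In the oxazol-2-yl member it carries an oxazol-2-yl group, a five-membered ring joined through the carbon between its nitrogen and oxygen. On the left, C6 is a double-bond carbon joined to C2, so the group sits next to C2, which holds one breaking bond, and two bonds away from C1, which holds the other. C6 itself holds neither. On the right the group sits on C6 as a substituent of the benzene ring.

Structures are not part of the comparison: reactants and products are the gas-phase ones in both media; two reaction energies within 1.0 kcal/mol of each other are too close to call; otherwise the more negative one is named as the lower; the level B3LYP-D3(BJ)/def2-SVP and electronic energy are common to the four reaction energies; a reaction energy is, for both members, the difference between the separate, relaxed molecules of the two sides, left-hand side subtracted from right-hand side.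

In the gas phase, -50.0 kcal/mol is computed as the reaction energy of the hydrogen member, -48.3 kcal/mol as that of the oxazol-2-yl member: the hydrogen member is lower in reaction energy by 1.7 kcal/mol.

For the reaction energy in a conductor-like polarizable continuum model of acetonitrile the calculation returns -46.5 kcal/mol for the hydrogen member and -45.1 kcal/mol for the oxazol-2-yl member; the difference comes to 1.4 kcal/mol, and the lower value belongs to the hydrogen member.

The difference, the oxazol-2-yl member's reaction energy less the hydrogen member's, is what a formal exchange would cost or give: the oxazol-2-yl member's reaction forwards together with the hydrogen member's backwards.

From the gas phase to the conductor-like model of acetonitrile, +3.5 kcal/mol is the shift of the hydrogen member's reaction energy and +3.2 kcal/mol that of the oxazol-2-yl member's; the difference was +1.7 kcal/mol and becomes +1.4 kcal/mol: a change of 0.3 kcal/mol.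

The count for this class covers 326 pairs built from 245 reactions: by size, reaction energies shift by 3.1 kcal/mol in the median and differences change by 0.3 kcal/mol; eight in ten differences change by no more than 0.5 kcal/mol; a lower member can be named in the gas phase in 247 pairs: in the conductor-like model of acetonitrile the same member is lower in 234, the other in none, and the call is too close in 13; this pair is part of that count.

If the pair is a new one of this class, estimate the difference in the conductor-like model of acetonitrile by the one in the gas phase; eight times out of ten the two lie within 0.5 kcal/mol; of the 247 ranked pairs the ranking survives in 234; single reaction energies are shifted at least twice as much, 3.1 kcal/mol against 0.3 kcal/mol in the median; the counts compare one setting with the other and give no verdict on the continuum model.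

This pair's own difference changes by 0.3 kcal/mol between the two settings, within the rule's 0.5 kcal/mol; the ranking is the same both times: the hydrogen member lies lower in the gas phase and in the conductor-like model of acetonitrile.

How often such an estimate holds was counted on some computed cases of the class; for further cases it may hold less often.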